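`C[Si](C)(C)[C:3]#[N+:5][O-:7].CC/[CH:2]=[CH:9]/C=O>>CC[C@@H:2]1[C:3]([Si](C)(C)C)=[N:5][O:7][C@H:9]1C=O`

`Fc1ccc([C:3]#[N+:5][O-:7])cc1.CC/[CH:2]=[CH:9]/C=O>>CC[C@@H:2]1[C:3](c2ccc(F)cc2)=[N:5][O:7][C@H:9]1C=O`

Read from left to right, both reactions drawn here are of one class: each is a 1,3-dipolar cycloaddition of a nitrile oxide to an alkene.

The two reactions differ in one group, the one on C3. In the trimethylsilyl member, C3 is bonded to a silicon atom that bears three methyl groups; in the 4-fluorophenyl member, C3 is bonded to one carbon of a benzene ring that has fluorine at the para position. The rest of the two drawings is the same. Each member starts from two molecules. One is a nitrile oxide, the chain C3, N5, O7, with a formal positive charge on N5 and a formal negative charge on O7. The other, common to both members, is an unsaturated aldehyde in which C2 bears an ethyl group, C9 bears the formyl group, and a double bond joins C2 and C9. Two bonds form in both reactions: C3-C2 joins the nitrile oxide carbon to the alkene carbon with the ethyl group, and O7-C9 joins the nitrile oxide oxygen to the alkene carbon with the formyl group. No bond breaks as drawn. C2-C9 drops to a single bond, and C3-N5, drawn triple in the nitrile oxide, is drawn double in the product. The varied group therefore stands directly on an atom that gains a bond. Each product is an uncharged five-membered ring of C2, C3, N5, O7 and C9, with the ethyl and formyl groups as ring substituents.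

For either member a barrier is the height above the separated molecules; no lower barrier is named where the two lie within 1.0 kcal/mol; one set of geometries, from B3LYP-D3(BJ)/def2-SVP, serves both levels; every barrier below is an electronic energy in the gas phase. The barriers at M06-2X/def2-TZVP are 22.1 kcal/mol for the trimethylsilyl member and 16.8 kcal/mol for the 4-fluorophenyl member, a gap of 5.3 kcal/mol with the 4-fluorophenyl member as the lower. For the trimethylsilyl member the barrier at ωB97M-V/def2-TZVP is 18.7 kcal/mol, for the 4-fluorophenyl member it is 13.2 kcal/mol: the 4-fluorophenyl member has the lower barrier, by 5.5 kcal/mol. With the change of level the trimethylsilyl member's barrier moves by -3.4 kcal/mol and the 4-fluorophenyl member's by -3.6 kcal/mol; the gap, the 4-fluorophenyl member's barrier less the trimethylsilyl member's, goes from -5.3 kcal/mol to -5.5 kcal/mol: a move of 0.2 kcal/mol. Among 865 counted pairs that 961 reactions of the class form, the median size of a barrier's move is 3.1 kcal/mol, that of a gap's move 0.2 kcal/mol; 0.6 kcal/mol or less is the move of eight gaps in ten; among the 479 pairs with a called gap at M06-2X/def2-TZVP the order is the same at ωB97M-V/def2-TZVP for 462, the other way round for none and too close to call for 17; this pair is one of those counted. For a further pair of this class, what the gap is at M06-2X/def2-TZVP serves as the estimate at ωB97M-V/def2-TZVP, and eight of ten stay within 0.6 kcal/mol of that; a single barrier is another matter: its median move, 3.1 kcal/mol, is at least twice the gap's, 0.2 kcal/mol; these numbers leave aside how near either level comes to the truth. The gap of this pair moves by 0.2 kcal/mol, which lies within the 0.6 kcal/mol that covers eight cases of ten; the 4-fluorophenyl member has the lower barrier at M06-2X/def2-TZVP and at ωB97M-V/def2-TZVP alike: the order holds.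

How often such an estimate holds was counted on some computed cases of the class; for further cases it may hold less often.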